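`Cl[C:8]1=[CH:7][CH:1]=[CH:5]C1.COC(=O)[C:9](Cl)=[CH2:4]`

Notes to self, bonds before anything else. C8-C4 forms and C5-C9 forms; those are the two new bonds. Inside the diene, C8-C7 drops to a single bond and C1-C5 drops to a single bond, while C7-C1 rises to a double bond. In the alkene partner, C4-C9 drops to a single bond. Nothing breaks outright.

The players: the diene is `Cl[C:8]1=[CH:7][CH:1]=[CH:5]C1`, a five-membered carbocycle with chlorine on C8. The alkene is `COC(=O)[C:9](Cl)=[CH2:4]`, where C9 carries both a chlorine and the methyl ester group and C4 is the methylene end. The product is `COC(=O)[C@:9]1(Cl)[C@H:5]2C[C@:8](Cl)([CH:7]=[CH:1]2)[CH2:4]1`, a bicyclic skeleton in which the unlabelled methylene of the old ring bridges C8 and C5. C8 joins C4, so the two chlorine-bearing carbons, C8 and C9, end up separated by C4.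

At the saddle point the reacting atoms C8, C7, C1, C5, C9 and C4 form a ring of six atoms; the approach is endo and the diene is s-cis, held that way by its own ring.

Bookkeeping for every energy below: the level is B3LYP-D3(BJ)/def2-SVP in the gas phase and the energies are given in electronic energy, unless something else is named; a barrier is counted from the separated molecules. All structures, saddle point and minima on both sides, were optimised there; the other levels are single points on those structures.

How high is the barrier at the level that found the geometry, and what does the step release? The optimisation level returns a 6.8 kcal/mol barrier in electronic energy above the separated molecules at B3LYP-D3(BJ)/def2-SVP in the gas phase. For the whole step it has a -30.6 kcal/mol reaction energy in electronic energy between the separate, relaxed molecules of the two sides at B3LYP-D3(BJ)/def2-SVP in the gas phase.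

What does the next level name bring? The single points yield an 18.6 kcal/mol barrier in electronic energy above the separated molecules at B3LYP/6-31G(d)//B3LYP-D3(BJ)/def2-SVP in the gas phase. As a shift, set against B3LYP-D3(BJ)/def2-SVP, B3LYP/6-31G(d)//B3LYP-D3(BJ)/def2-SVP raises the barrier, counted from the separated molecules, by 11.8 kcal/mol, both in electronic energy in the gas phase. The two sides of the step are then linked by a -20.5 kcal/mol reaction energy in electronic energy between the separate, relaxed molecules of the two sides at B3LYP/6-31G(d)//B3LYP-D3(BJ)/def2-SVP in the gas phase.

And the remaining level? Here I note down a 9.9 kcal/mol barrier in electronic energy above the separated molecules at M06-2X/6-311+G(d,p)//B3LYP-D3(BJ)/def2-SVP in the gas phase. The step as a whole comes with a -34.0 kcal/mol reaction energy in electronic energy between the separate, relaxed molecules of the two sides at M06-2X/6-311+G(d,p)//B3LYP-D3(BJ)/def2-SVP in the gas phase. For the shift, set against B3LYP-D3(BJ)/def2-SVP, M06-2X/6-311+G(d,p)//B3LYP-D3(BJ)/def2-SVP raises the barrier, counted from the separated molecules, by 3.1 kcal/mol, both in electronic energy in the gas phase.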